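The question asks which bonds change in the step `[CH3:1][OH:5].Fc1cccc(C[CH:9]=[O:8])c1>>[CH2:1]=[O:5].Fc1cccc(C[CH2:9][OH:8])c1`, how far and which way its barrier is corrected, and what margin a further step of its class needs.

In the alcohol `[CH3:1][OH:5]`, C1 bears three hydrogens, H1 among them, and the hydroxyl oxygen O5, which carries H5. In the aldehyde `[O:8]=[CH:9]Cc1cccc(F)c1`, C9 is double-bonded to O8 and bears one hydrogen and a methylene group; that methylene joins C9 to a benzene ring with a fluorine meta to it.

The step drawn here, read from left to right, is an uncatalysed transfer of two hydrogens from an alcohol to a carbonyl group.

Two bonds break and two form. At the carbon end, the H1-C1 bond breaks and the new H1-C9 bond forms at the carbonyl carbon. At the oxygen end, the O5-H5 bond breaks and the new H5-O8 bond forms at the carbonyl oxygen. C1-O5 rises to a double bond, and C9-O8 drops to a single bond. In the formaldehyde `[CH2:1]=[O:5]`, C1 now bears two hydrogens and O5 none; in the primary alcohol `[OH:8][CH2:9]Cc1cccc(F)c1`, C9 bears two hydrogens and O8 bears the former H5.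

The two barriers are taken from the separated molecules; one level serves throughout, B3LYP-D3(BJ)/def2-SVP in the gas phase, for geometries and harmonic frequencies too; in this class two molecules meet at the saddle point.

The energy that vibrations keep at absolute zero, the zero-point energy, differs between starting point and saddle point: that difference is added to the electronic barrier.

This step's barrier goes from 21.0 kcal/mol in electronic energy to 18.8 kcal/mol with zero-point energy: by -2.2 kcal/mol.

In the 131 steps counted for this class the median correction is -2.4 kcal/mol, four in five from -2.9 kcal/mol to -2.0 kcal/mol; this step's correction lies inside that range.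

For a further step of the class: its electronic barrier less 2.4 kcal/mol, margin 0.5 kcal/mol: enough in at least four of five counted steps.

On this step the rule predicts 18.6 kcal/mol, the calculation finds 18.8 kcal/mol, 0.2 kcal/mol away, inside the margin. B3LYP-D3(BJ)/def2-SVP puts this step's electronic barrier too low: on the same geometries ωB97M-V/def2-TZVP gives 29.7 kcal/mol.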